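What could the forecaster see, and what not? It could see the drawn structures: the reactant `C#[C:1][CH2:2][N:3](N)[C:4](N)=O` and the two products `N[N:3]=[CH2:2]` and `C#[C:1][C:4](N)=O`. It was told which bonds change. C4-C1 forms, C2-C1 breaks, N3-C4 breaks, and the reacting atoms C1, C2, N3 and C4 form a ring of four atoms at the transition state. In the reactant C2 is a methylene carbon between the alkynyl carbon C1 and the nitrogen N3, and N3 carries an amino group as well as the carbamoyl carbon C4. In the products C2 and N3 share a double bond, and C4 sits on C1. It could see no length, no bond order and no energy of the calculation.

How high would the barrier be? The forecaster reasoned that a four-centre exchange of sigma bonds should have poor orbital overlap and should cost a great deal. It argued that two strong bonds would have to be loosened while the new bond and the new pi bond would repay the cost only late. The forecaster thought that some relief might come from the alkynyl carbon tolerating carbanion-like character, and that the carbamoyl carbon could accept it. It reasoned that the amino group on N3 should support the developing double bond. Even with this relief, the forecaster expected a barrier of the kind it associated with four-centre fragmentations.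

How long would the breaking bonds be? The forecaster expected C2-C1 to be strongly stretched, since in its view the acetylide-like fragment would have to swing away from C2 toward C4. It expected N3-C4 to be stretched to a smaller degree, since it thought the carbonyl carbon could keep both partners in a near-tetrahedral arrangement. With one bond pictured as largely broken and the other as partly broken, the forecaster judged that the transition state would be central.

The RGD1 data set gives the saddle point and the energies: electronic energies at B3LYP-D3/TZVP in the gas phase, each side as the set optimised it, each molecule on its own. Ours, on the set's geometries, are the bond orders (Wiberg, IAO basis) and the IAO charges, at B3LYP-D3(BJ)/def2-SVP. The set assigned the saddle point to this reaction with a trained classifier, and it reports no path followed from it at a DFT level.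

What has to be known about the geometry is the ring itself. The optimised saddle point shows C4-C1 measuring 1.75 Å at the transition state. Beside it stands the carbon-carbon bond that breaks, with C2-C1 measuring 1.86 Å. On that distance, the forecast of 2.20 Å for C2-C1 was 0.34 Å too long. The two carbon-carbon contacts can be set side by side: C4-C1 at the transition state, 1.75 Å, is shorter than C2-C1, 1.86 Å. The remaining breaking bond of the ring appears as N3-C4 measuring 1.71 Å at the transition state. The forecast of 1.65 Å for N3-C4 was 0.06 Å too short, which counts as a hit.

Lengths alone do not tell how much bonding remains, which is a question for the bond orders. Here the bond order of N3-C4 at the transition state, 0.61, is larger than that of C2-C1, 0.49. The bond that gains double-bond character in the drawings appears as C2-N3 with a bond order of 1.29 at the transition state.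

How far has each bond come at the saddle point? In shares of the change, C4-C1 stands at 60% of its change in bond order, and C2-C1 stands at 53% of its change in bond order. For the third, N3-C4 stands at 38% of its change in bond order. Between the new bond and the carbon-nitrogen bond that breaks, C4-C1 is further along than N3-C4 at the transition state. Across the ring, on average the three forming and breaking bonds stand at 51% of their change in bond order at the transition state. As to where the saddle point lies between the two sides, the blind forecast that the transition state would be central holds: the transition state is central.

What remains is the energy. From reactant to the two products the data set has a 25.4 kcal/mol reaction energy. For the back reaction there is a reverse barrier above the separate products that comes to 71.1 kcal/mol. In the forward direction the saddle point means a 96.5 kcal/mol barrier above the reactant. Against that figure, the blind forecast of 85.0 kcal/mol for the barrier was 11.5 kcal/mol too low.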